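On seeing `O=[C:3]1[CH:8]=[C:5](c2cc(F)cc(F)c2)[CH2:6]1>>O=[C:3]=[CH:8][C:5](c1cc(F)cc(F)c1)=[CH2:6]`, the forecaster thought of one ring coming apart at one bond. As drawn, from left to right, this step is an electrocyclic ring opening of a cyclobutenone to a vinylketene. The drawing on the left holds a four-membered ring of C3, C8, C5 and C6. C3 carries the carbonyl oxygen, C8 carries one hydrogen, C5 carries the difluorophenyl group, and C6 is the ring methylene. The ring double bond runs between C8 and C5. The two fluorine atoms stand meta to the aryl carbon bound to C5. On the right the same atoms form an open chain from the oxygen through C3, C8 and C5 to a methylene end at C6, and the aryl group stays on C5. One bond breaks, C3-C6, and no new pair of atoms becomes bonded. C3-C8 rises to a double bond, C5-C6 rises to a double bond, and C8-C5 drops to a single bond. The carbon-oxygen bond stays drawn double on both sides.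

To the forecaster, the aryl group on C5 was already conjugated with the ring double bond. It reasoned that opening the ring should bring that group only a small extra stabilisation. The forecaster argued that the fluorine atoms would act mainly through mild inductive withdrawal and would neither help nor hinder the movement of electron density toward C3. The forecaster concluded that the aryl group should lower the barrier only slightly relative to the parent ring. The stretching of C3-C6 was thought to be aided a bit by incipient allylic character at C6. The forecaster expected C3-C6 at the transition state to be stretched past its normal length and still short of broken. It judged that the gain from opening the ring and from the new conjugation would be comparable to the cost of breaking the bond. The transition state should therefore sit near the middle of the path.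

What does the top of the path look like? The calculation locates a saddle point with a single imaginary frequency of 630i cm-1, and the path has a single stage. How long is the breaking bond on the way there? The optimised geometries have C3-C6 at 1.57 Å at the reactant end of the path and C3-C6 at 2.10 Å at the transition state. The forecast of 2.15 Å for C3-C6 was 0.05 Å too long, which counts as a hit.

The next question is the height of that saddle point, and the energy convention comes with it. Barriers are counted from the reactant at its lowest located minimum; unless something else is named they are given in electronic energy, in the gas phase, at ωB97M-V/def2-TZVP//B3LYP-D3(BJ)/def2-SVP. Between the two ends of the step, the calculation gives a 0.6 kcal/mol reaction energy in electronic energy between the separate, relaxed molecules of the two sides at ωB97M-V/def2-TZVP//B3LYP-D3(BJ)/def2-SVP in the gas phase. What the surrounding medium does to the climb is the next matter, and four continuum treatments speak to it. Going from the gas phase to a conductor-like polarizable continuum model of toluene at B3LYP-D3(BJ)/def2-SVP, in electronic energy, raises the barrier, counted from the reactant at its lowest located minimum, by 1.1 kcal/mol. Going from the gas phase to the SMD (solvation model based on density) continuum model of toluene at B3LYP-D3(BJ)/def2-SVP, in electronic energy, raises the barrier, counted from the reactant at its lowest located minimum, by 2.0 kcal/mol. Going from the gas phase to a conductor-like polarizable continuum model of acetonitrile at B3LYP-D3(BJ)/def2-SVP, in electronic energy, raises the barrier, counted from the reactant at its lowest located minimum, by 2.0 kcal/mol. Going from the gas phase to the SMD (solvation model based on density) continuum model of acetonitrile at B3LYP-D3(BJ)/def2-SVP, in electronic energy, raises the barrier, counted from the reactant at its lowest located minimum, by 2.8 kcal/mol. The comparison across functionals and basis sets comes last among the energies. With the saddle point and the minima on both sides kept as optimised at B3LYP-D3(BJ)/def2-SVP, the barrier in electronic energy above the reactant at its lowest located minimum in the gas phase comes to 25.2 kcal/mol at B3LYP-D3(BJ)/def2-SVP, 23.8 kcal/mol at B3LYP-D3(BJ)/def2-TZVP, 28.8 kcal/mol at M06-2X/6-31G(d), 28.0 kcal/mol at PBE0-D3(BJ)/def2-SVP and 27.6 kcal/mol at ωB97M-V/def2-TZVP. On the height of the barrier, the blind forecast of 28.0 kcal/mol for the barrier in electronic energy above the reactant at its lowest located minimum at ωB97M-V/def2-TZVP//B3LYP-D3(BJ)/def2-SVP in the gas phase was 0.4 kcal/mol too high, which counts as a hit.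

For the look of the transition state, the charges are IAO charges and the bond orders are of Wiberg's kind, in the IAO basis, at B3LYP-D3(BJ)/def2-SVP. The breaking bond shows a C3-C6 bond order of 0.44 at the transition state, and C3-C6 has covered 56% of the way to its product bond order. Around the ring the computed structure has a C3-C8 bond order of 1.34, a C5-C6 bond order of 1.31 and a C8-C5 bond order of 1.36. The blind forecast that the transition state would be central holds: the transition state is central.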